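Which bonds have to be made and broken in `C[C@]1(CO)C[C@@:8]2(C)[N:9]=[N:5][C@@H:4]1[N:6]=[N:3]2>>C[C@]1(CO)C[C:8](C)=[N:9][N:5]=[CH:4]1.[N:6]#[N:3]`, and what is each molecule on the two sides?

The two bonds to break are C8-N3 and N6-C4, and the bonds that are new as drawn are multiple bonds between atoms already joined to each other. The step drawn here, read from left to right, is a retro-Diels-Alder loss of dinitrogen from the bicyclic adduct of an azine and an alkene. Start with the left side. The reactant `C[C@]1(CO)C[C@:8]2(C)[N:3]=[N:6][C@H:4]1[N:5]=[N:9]2` is a bicycle with two bridgehead carbons, C8 and C4, linked by three bridges of two atoms each. One bridge is N9 and N5, joined by a double bond; a second is N3 and N6, also joined by a double bond, with N3 on C8 and N6 on C4. The third is all carbon: a methylene on C8, then a ring carbon on C4 that carries a methyl group and a hydroxymethyl group. C8 itself bears a methyl group, and C4 bears one hydrogen. On the right side stand two molecules. Dinitrogen `[N:6]#[N:3]` is made of N3 and N6, where N3-N6 rises to a triple bond. The other product, `C[C:8]1=[N:9][N:5]=[CH:4][C@@](C)(CO)C1`, is a single six-membered ring of C8, N9, N5, C4 and the two carbons of the third bridge. In it C8-N9 rises to a double bond, C4-N5 rises to a double bond, and N5-N9 drops to a single bond.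

Both levels are run on one set of geometries, from B3LYP-D3(BJ)/def2-SVP; by reaction energy is meant the difference between the separate, relaxed molecules of the two sides; all energies are electronic energies in the gas phase. This step's reaction energy is -30.3 kcal/mol at B3LYP-D3(BJ)/def2-SVP and -34.9 kcal/mol at ωB97M-V/def2-TZVP: the reaction energy shifts by -4.6 kcal/mol. Over 538 counted steps of this class, the median shift is -3.1 kcal/mol and eight of ten fall between -3.6 kcal/mol and -2.4 kcal/mol; this step, one of those counted, lies under that span. For a further step in this class, the reaction energy at ωB97M-V/def2-TZVP is estimated as the one at B3LYP-D3(BJ)/def2-SVP less 3.1 kcal/mol; the margin is 0.7 kcal/mol (how far the span above reaches from its median); the margin tells how well the one level can stand in for the other in this class, not how accurate either is. On this step: -30.3 kcal/mol less 3.1 kcal/mol gives -33.4 kcal/mol; the calculation at ωB97M-V/def2-TZVP has -34.9 kcal/mol, 1.5 kcal/mol away, outside the margin.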